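How does the aryl azide add to this alkene, and which nitrogen ends up bonded to which carbon?

Let us begin with what the two possible paths share. Both start from the same two molecules, `Clc1ccc([N:4]=[N+:7]=[N-:6])cc1` and `CCO[C:2](C)=[CH2:8]`. In the azide, N4 carries the chlorophenyl ring, N7 is the central nitrogen and N6 is the terminal one. In the alkene, C2 carries the ethoxy group and the methyl group, and C8 is the methylene end. The product of either path has a ring of five atoms: three nitrogens and two carbons. In both products N4-N7 drops to a single bond, and the bond between the two alkene carbons drops to a single bond too.

The paths part at the pairing of the atoms. On the substituted carbon at substituted nitrogen path, drawn as `Clc1ccc([N:4]=[N+:7]=[N-:6])cc1.CCO[C:2](C)=[CH2:8]>>CCO[C@@:2]1(C)[N:4](c2ccc(Cl)cc2)[N:7]=[N:6][CH2:8]1`, N4-C2 forms and N6-C8 forms, and the product is `CCO[C@:2]1(C)[CH2:8][N:6]=[N:7][N:4]1c1ccc(Cl)cc1`. In this ring C2 is bonded to N4, the nitrogen with the chlorophenyl ring, and C8 is bonded to N6. On the substituted carbon at terminal nitrogen path, drawn as `Clc1ccc([N:4]=[N+:7]=[N-:6])cc1.CCO[C:2](C)=[CH2:8]>>CCO[C@:2]1(C)[N:6]=[N:7][N:4](c2ccc(Cl)cc2)[CH2:8]1`, N4-C8 forms and N6-C2 forms, and the product is `CCO[C@@:2]1(C)[CH2:8][N:4](c2ccc(Cl)cc2)[N:7]=[N:6]1`. Here the nitrogen with the chlorophenyl ring is bonded to the methylene carbon, and C2 is bonded to the terminal nitrogen.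

We need one definition before going on: by bond order is meant the Wiberg bond order in the IAO basis, at B3LYP-D3(BJ)/def2-SVP. Now we can put the questions. How far has each new bond come at each transition state? How high is each barrier? And what sets the two transition states apart?

Start with the pairing of N4 with C2. The optimised structure has N4-C2 at 2.32 Å and N6-C8 at 2.03 Å at the transition state of the substituted carbon at substituted nitrogen path. As for progress, N4-C2 stands at 23% of its change in bond order, and N6-C8 stands at 44% of its change in bond order.

Now take the other pairing, N4 with C8 and N6 with C2. Its computed structure shows N4-C8 at 2.14 Å and N6-C2 at 2.18 Å at the transition state of the substituted carbon at terminal nitrogen path. N4-C8 stands at 34% of its change in bond order, and N6-C2 stands at 34% of its change in bond order.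

Next, how high does each transition state stand? Unless something else is named, an energy here is an electronic energy at ωB97M-V/def2-TZVP on geometries from B3LYP-D3(BJ)/def2-SVP in the gas phase and a barrier is counted from the separated molecules. On that footing, from the substituted carbon at substituted nitrogen path to the substituted carbon at terminal nitrogen path the barrier in electronic energy above the separated molecules at ωB97M-V/def2-TZVP//B3LYP-D3(BJ)/def2-SVP in the gas phase goes up by 6.2 kcal/mol, from 20.3 kcal/mol to 26.5 kcal/mol. The substituted carbon at substituted nitrogen path is favoured over the substituted carbon at terminal nitrogen path, of the paths computed.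

What sets the two transition states apart? Begin with their place along each path: the transition state is early in both paths. Then look at the balance between the two new bonds inside each structure. For the pairing of N4 with C2, N4-C2 at the transition state of the substituted carbon at substituted nitrogen path, 2.32 Å, is longer than N6-C8, 2.03 Å, and N6-C8 is further along than N4-C2 at the transition state of the substituted carbon at substituted nitrogen path. For the other pairing, N6-C2 at the transition state of the substituted carbon at terminal nitrogen path, 2.18 Å, is longer than N4-C8, 2.14 Å.

Then come the products, the two rings with their different placing of the nitrogens. For these, the reaction energy in electronic energy between the separate, relaxed molecules of the two sides at ωB97M-V/def2-TZVP//B3LYP-D3(BJ)/def2-SVP in the gas phase on the substituted carbon at substituted nitrogen path, -30.7 kcal/mol, is lower than that on the substituted carbon at terminal nitrogen path, -28.3 kcal/mol.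

One more look at the barriers takes the energies from the method that supplied the geometries, and there the barrier in electronic energy above the separated molecules at B3LYP-D3(BJ)/def2-SVP in the gas phase on the substituted carbon at terminal nitrogen path, 19.5 kcal/mol, is higher than that on the substituted carbon at substituted nitrogen path, 12.4 kcal/mol.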